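Student: How close can someone come to this transition state who has only the drawn structures to go on?

Let us begin with what the forecaster could see. It had the two reactants, the product, the list of bonds that change, the level of theory and the medium. It had no number from the calculation: no energy, no length, no bond order.

The structures themselves say this much. Partner A is `[CH2:8]=[CH:4]/[CH:6]=[CH:5]/Br`, which bears C4, C5, C6 and C8, and partner B is `O=C1CC[CH:2]=[C:7]1Br`, which bears C2 and C7. In partner A the four carbons C5, C6, C4 and C8 make an open chain with bromine on C5, while C8 is a plain methylene end. In partner B the double bond C2-C7 belongs to a five-membered ring that also holds a ketone, and C7 bears the second bromine. In the product C8-C2 forms and C5-C7 forms. C4-C6 rises to a double bond, while C8-C4 drops to a single bond, and so do C6-C5 and C2-C7. The whole change reads `Br/[CH:5]=[CH:6]/[CH:4]=[CH2:8].O=C1CC[CH:2]=[C:7]1Br>>O=C1CC[C@@H:2]2[CH2:8][CH:4]=[CH:6][C@H:5](Br)[C@:7]12Br`, and the reacting atoms form a ring of six atoms at the transition state, which is endo.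

Now the forecast. The forecaster reasoned that the two ends of the chain are not equivalent. It reasoned that C2 should be the most electrophilic site of partner B, and that C8 should be the most nucleophilic and most open end of partner A. From this it expected the new bond C8-C2 to be the shorter of the two at the transition state. The forecaster thought that C5-C7 would stay much longer, since it joins two carbons that each carry bromine and should have the weaker electronic drive. For the barrier, the forecaster argued that joining two free molecules in the gas phase would cost entropy, and that the two bromines would add cost while giving only slight electronic help. For the look of the transition state, the forecaster judged that one bond would be about midway and the other scarcely started, so it guessed a central position.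

Then the calculation, beginning with geometry. At the saddle point the optimised structure has C8-C2 measuring 1.98 Å at the transition state. On this bond, the forecast of 2.15 Å for C8-C2 is 0.17 Å longer than the calculated value. The other new bond appears as C5-C7 measuring 2.70 Å. The forecast of 2.55 Å for C5-C7 is 0.15 Å shorter than the calculated value and counts as a hit. For scale, the finished product shows C8-C2 measuring 1.53 Å at the product end of the path and C5-C7 measuring 1.54 Å. The saddle point has a single imaginary frequency of 505i cm-1, and of the stretching of the two forming bonds in the imaginary mode, C8-C2 makes up 91%.

The next question is how far the bonds have come. A word on the measures is needed: the bond orders are of Wiberg's kind, in the IAO basis and the charges are IAO charges, at B3LYP-D3(BJ)/def2-SVP. By these measures, C8-C2 has made 50% of its change in bond order at the transition state, and C5-C7 has made 17% of its change in bond order. On average the two forming bonds stand at 34% of their change in bond order. As to where the saddle point lies along the path, the blind forecast that the transition state would be central does not hold: this is an early transition state.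

Some charge moves between the two molecules as well: partner A has given up 0.11 e of charge at the transition state.

What remains is the height of the climb. The convention is this: energies are given in free energy (harmonic, 1 atm) at ωB97M-V/def2-TZVP//B3LYP-D3(BJ)/def2-SVP in the gas phase, unless something else is named, and a barrier is counted from the separated molecules. One can ask what it costs to bend each molecule into shape and what the two get back from each other. In the computed decomposition, the 17.7 kcal/mol of electronic energy to distort partner A, the 13.2 kcal/mol of electronic energy to distort partner B and the electronic interaction energy of -20.2 kcal/mol between them add up to the barrier of 10.7 kcal/mol in electronic energy above the separated molecules at B3LYP-D3(BJ)/def2-SVP in the gas phase. The product side is reached with a reaction energy of -21.9 kcal/mol in free energy (harmonic, 1 atm) between the separate, relaxed molecules of the two sides at ωB97M-V/def2-TZVP//B3LYP-D3(BJ)/def2-SVP in the gas phase. For the climb itself the calculation finds a barrier in free energy (harmonic, 1 atm) above the separated molecules at ωB97M-V/def2-TZVP//B3LYP-D3(BJ)/def2-SVP in the gas phase that comes to 35.1 kcal/mol. Set against that number, the blind forecast of 30.0 kcal/mol for the barrier in free energy (harmonic, 1 atm) above the separated molecules at ωB97M-V/def2-TZVP//B3LYP-D3(BJ)/def2-SVP in the gas phase lies 5.1 kcal/mol under the calculated value.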